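`CC[C:9]#[N+:7][N-:5]C.CO[C:6]#[CH:1]`

What does exchanging the ethyl group on C9 of `CC[C:9]#[N+:7][N-:5]C` for the trifluoromethyl group of `C[N-][N+]#CC(F)(F)F` do to the barrier and the transition state of the cycloaddition with `[CH:1]#[C:6]OC`?

In both reactants the chain runs from the varied group on C9 through N7 to N5, which bears a methyl group. N7 carries the formal positive charge and N5 the formal negative charge. In the alkyne, C6 bears the methoxy group and C1 bears a hydrogen. C9-C6 and N5-C1 form, a ring of five atoms closes, and the products are `CC[c:9]1[n:7][n:5](C)[cH:1][c:6]1OC` and `CO[c:6]1[cH:1][n:5](C)[n:7][c:9]1C(F)(F)F`. C9-N7 and C6-C1 are drawn as triple bonds in the reactants. The one change sits directly on C9, an atom that forms a new bond, and next to N7.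

From the structures one would expect the methoxy group to make the alkyne electron rich. The forecaster reasoned that the dominant interaction would pair the filled orbital of the alkyne with the empty orbital of the dipole. To the forecaster, ethyl would be a weak donor and mildly unfavorable against such a partner. It reasoned that the trifluoromethyl group would lower the empty orbital of the dipole and increase the positive character at C9. The forecaster expected the trifluoromethyl member to have the lower barrier, and it guessed a noticeable gap between the two.

Unless something else is named, an energy here is an electronic energy at ωB97M-V/def2-TZVP on geometries from B3LYP-D3(BJ)/def2-SVP in the gas phase, and a barrier is counted from the separated molecules. On the order of the two members, the blind forecast that the trifluoromethyl member would have the lower barrier does not hold: the barrier in electronic energy above the separated molecules at ωB97M-V/def2-TZVP//B3LYP-D3(BJ)/def2-SVP in the gas phase for the ethyl member, 6.8 kcal/mol, is lower than that for the trifluoromethyl member, 8.9 kcal/mol. The blind forecast of 3.0 kcal/mol for the gap by which the trifluoromethyl member would lie below the other, both barriers taken in electronic energy above the separated molecules at ωB97M-V/def2-TZVP//B3LYP-D3(BJ)/def2-SVP in the gas phase, came out 5.1 kcal/mol too large. With the change made on C9, the barrier in electronic energy above the separated molecules at ωB97M-V/def2-TZVP//B3LYP-D3(BJ)/def2-SVP in the gas phase of the ethyl member lies 2.1 kcal/mol below that of the trifluoromethyl member.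

The next matter is the transition state of each member, taken bond by bond. Bond orders are Wiberg bond orders in the IAO basis, at B3LYP-D3(BJ)/def2-SVP. The bond that touches the varied group is C9-C6, and N5-C1 is the bond that closes the ring at the other end. C9-C6 and N5-C1 are about equally far along at the transition state of the ethyl member, and at the transition state of the trifluoromethyl member, C9-C6 and N5-C1 are about equally far along. Across the pair, the two members are about the same in the C9-C6 distance, the N5-C1 distance, the share of its change in bond order that C9-C6 has made and the share of its change in bond order that N5-C1 has made, all at the transition state. On the position along the path, the transition state is early in both members.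

The remaining question is where the step ends. At the ring, the reaction energy in electronic energy between the separate, relaxed molecules of the two sides at ωB97M-V/def2-TZVP//B3LYP-D3(BJ)/def2-SVP in the gas phase for the ethyl member, -117.0 kcal/mol, is higher than that for the trifluoromethyl member, -120.8 kcal/mol. Beside these stands one further comparison of barriers, in which the barrier in electronic energy above the separated molecules at B3LYP-D3(BJ)/def2-SVP in the gas phase for the ethyl member, 3.7 kcal/mol, is lower than that for the trifluoromethyl member, 4.9 kcal/mol.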